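`CC(C)O[C:1]1=[C:3](C(F)(F)F)[CH2:4][N:5]=[N:6][CH2:7]1`

When C4-N5 and C7-N6 break in `CC(C)O[C:1]1=[C:3](C(F)(F)F)[CH2:4][N:5]=[N:6][CH2:7]1>>CC(C)O[C:1]([C:3](C(F)(F)F)=[CH2:4])=[CH2:7].[N:5]#[N:6]`, what happens to the other bonds of the ring, and what barrier does the step have?

The step drawn here, read from left to right, is a retro-Diels-Alder loss of dinitrogen from a 3,6-dihydropyridazine to a diene.

Let us go through it patiently, taking those two bonds as the starting point. C4-N5 and C7-N6 are the two bonds that break, and each joins a ring carbon to a ring nitrogen. The reactant is a six-membered ring of four carbons and two nitrogens, read around as C1, C3, C4, N5, N6, C7. C1 and C3 share the carbon-carbon double bond of the ring. C1 carries the isopropoxy group through its oxygen, and C3 carries the trifluoromethyl group. C4 and C7 are methylene carbons with two hydrogens each, C4 bonded to N5 and C7 bonded to N6. N5 and N6 share the other double bond of the ring and carry no substituent.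

Now take the changes around the ring. C4-N5 breaks and C4-C3 rises to a double bond. On the other side of the ring, C7-N6 breaks and C1-C7 rises to a double bond. C3-C1, the double bond of the reactant, drops to a single bond. N6-N5 becomes a triple bond, and the two nitrogens make up dinitrogen, `N#N`. What is new in the other product, `[CH2:7]=[C:1](OC(C)C)[C:3](=[CH2:4])C(F)(F)F`, is an open chain with two carbon-carbon double bonds joined through C3-C1, each ending in a methylene group, with the isopropoxy group on C1 and the trifluoromethyl group on C3.

B3LYP-D3(BJ)/def2-SVP for energies, geometries and harmonic frequencies alike, an ideal gas at 298.15 K and 1 atm; in this class one molecule passes through the saddle point, and barriers count from the reactant at its lowest located minimum.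

Added here are the changes in zero-point energy and thermal enthalpy and the entropy term, which is minus the temperature times the change in entropy.

This reaction's barrier: 10.4 kcal/mol in electronic energy, 8.9 kcal/mol in free energy; the correction is -1.5 kcal/mol.

Over 337 counted reactions of the class: a median of -1.9 kcal/mol, -2.3 kcal/mol to -1.3 kcal/mol for four in five; here it lies inside that range.

Among these reactions a correction of -1.9 kcal/mol brought the electronic barrier to the one in free energy, within a margin of 0.6 kcal/mol, in at least four cases in five.

What the median correction gives here, 8.5 kcal/mol, misses the computed 8.9 kcal/mol by 0.4 kcal/mol: inside the margin.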